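This case starts from the ring of `C[C:7]1=[C:3](c2ccccc2F)[CH2:1][O:2][S@:9](=O)[CH2:4]1`. Read off the drawing, the ring has six members: C1, O2, S9, C4, C7 and C3. C7 carries a methyl group and C3 a fluorophenyl group, with the fluorine on the aryl carbon next to the point of attachment. A double bond joins these two substituted carbons. Each of them has a methylene neighbour in the ring, C1 beside C3 and C4 beside C7. C1 is bonded to O2 and C4 to S9, and S9 bears a second oxygen, doubly bonded and outside the ring.

The reaction under discussion is the loss of sulfur dioxide from this ring, drawn as `C[C:7]1=[C:3](c2ccccc2F)[CH2:1][O:2][S@:9](=O)[CH2:4]1>>C[C:7]([C:3](c1ccccc1F)=[CH2:1])=[CH2:4].O=[S:9]=[O:2]`. Two bonds break, C4-S9 and C1-O2. The two methylene carbons each give up their bond to a ring heteroatom, whereas C3 and C7 keep both of their ring neighbours. C7-C3 drops to a single bond, while C4-C7 and C3-C1 each rise to a double bond, and O2-S9 rises to a double bond in the departing fragment. The products are the diene `C=C(C)C(=C)c1ccccc1F` and `O=S=O`. Both paths break these same bonds and reach these same products. They go by two names, endo and exo, and on each of them the reacting atoms form a ring of six atoms at the transition state.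

The forecaster reasoned that the endo form would place the sulfinyl oxygen over the emerging diene. The forecaster thought that a weak attraction would arise from this contact. In the exo form that contact should be lost, and the sulfur lone pair would face the diene instead. The forecaster judged that the methyl group and the fluorophenyl group would be remote from that oxygen. The ortho fluorine was thought to rotate away from the reacting zone, and it should not discriminate between the paths. The forecaster expected that the endo path would have the lower barrier, and it guessed a size for the gap between the two.

Barriers are counted from the reactant at its lowest located minimum; unless something else is named they are given in electronic energy, in the gas phase, at ωB97M-V/def2-TZVP//B3LYP-D3(BJ)/def2-SVP. The blind forecast that the endo path would have the lower barrier holds: the barrier in electronic energy above the reactant at its lowest located minimum at ωB97M-V/def2-TZVP//B3LYP-D3(BJ)/def2-SVP in the gas phase on the exo path, 26.4 kcal/mol, is higher than that on the endo path, 23.3 kcal/mol. On the size of the gap, the blind forecast of 1.5 kcal/mol for the gap by which the endo path would lie below the other, both barriers taken in electronic energy above the reactant at its lowest located minimum at ωB97M-V/def2-TZVP//B3LYP-D3(BJ)/def2-SVP in the gas phase, came out 1.6 kcal/mol too small, which counts as a hit.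

What do the two saddle points look like? The bond orders are of Wiberg's kind, in the IAO basis, at B3LYP-D3(BJ)/def2-SVP. The endo transition state has 2.22 Å for C4-S9 and 2.01 Å for C1-O2 at the endo transition state. On average the two breaking bonds stand at 54% of their change in bond order, alongside a synchronicity of 0.90 at the endo transition state. The exo counterpart has 2.31 Å for C4-S9 and 1.96 Å for C1-O2 at the exo transition state. On average the two breaking bonds stand at 55% of their change in bond order, alongside a synchronicity of 0.96 at the exo transition state. As for the place of these structures along the path, the transition state is central in both paths.

With both structures described, the verdict of the calculation can stand: the endo path is favoured over the exo path, of the paths computed. The barrier in electronic energy above the reactant at its lowest located minimum at ωB97M-V/def2-TZVP//B3LYP-D3(BJ)/def2-SVP in the gas phase of the endo path lies 3.1 kcal/mol below that of the exo path. The method of the optimised geometries supplies a second pair of barriers: the barrier in electronic energy above the reactant at its lowest located minimum at B3LYP-D3(BJ)/def2-SVP in the gas phase on the endo path, 18.5 kcal/mol, is lower than that on the exo path, 20.8 kcal/mol. The two paths end in the same pair of molecules. The reaction energy in electronic energy between the separate, relaxed molecules of the two sides at ωB97M-V/def2-TZVP//B3LYP-D3(BJ)/def2-SVP in the gas phase on the exo path, 11.0 kcal/mol, and that on the endo path, 11.0 kcal/mol, are about the same.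

Where, then, do the two transition states differ? The carbon-oxygen bond offers one comparison: C1-O2 at the endo transition state, 2.01 Å, is longer than that bond at the exo transition state, 1.96 Å. How far have the breaking bonds come on each path? In the calculation, the mean share of their change in bond order that the two breaking bonds have made at the exo transition state, 55%, and that at the endo transition state, 54%, are about the same. The balance between the two bonds gives a further comparison: the synchronicity at the exo transition state, 0.96, is larger than that at the endo transition state, 0.90. The carbon-sulfur bond remains, and C4-S9 at the exo transition state, 2.31 Å, is longer than that bond at the endo transition state, 2.22 Å.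

Does the C4-S9 distance at the transition state go along with the barrier here?

In this pair the lower barrier in electronic energy above the reactant at its lowest located minimum at ωB97M-V/def2-TZVP//B3LYP-D3(BJ)/def2-SVP in the gas phase goes with the shorter C4-S9 distance at the transition state.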